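Let us start with what the drawing shows. In `C[N:4]([C:2]#N)[C-:7]=[NH2+:1]` the nitrogen N4 carries three things: a methyl group, the cyano carbon C2, and the carbon C7. That C7 is drawn with a negative formal charge and a double bond to N1, which bears two hydrogens and a positive formal charge. C7 has only two neighbours, N4 and N1. The cyano carbon C2 sits one atom away from it, across N4.

Now the product, `C/[N:4]=[C:7](/[C:2]#N)[NH2:1]`. The cyano group has left N4 and sits on C7. So C7-C2 forms and N4-C2 breaks: one bond made, one bond lost, and the cyano group shifts from the nitrogen to the neighbouring carbon. As drawn, C7-N4 rises to a double bond, and C7-N1 drops to a single bond, which leaves N1 as a plain amino group with both formal charges gone. At the saddle point the atoms C7, N4 and C2 form a three-membered ring, while the C7-N1 bond lies outside that ring.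

We have one set of structures for this shift, the saddle point and the minima on both sides of it, and the other levels are single points on those structures. What do we want to know? How high is the climb for the cyano group on its way across N4? And how does that number read at each of the levels we have?

Before any energy goes on the board we fix the convention: barriers are counted from the minimum at the reactant end of the path; unless something else is named they are given in electronic energy, in the gas phase, at B3LYP-D3(BJ)/def2-SVP.

For the barriers we write, level by level: keeping the structures of the saddle point and of the minima on both sides as B3LYP-D3(BJ)/def2-SVP gave them, the barrier in electronic energy above the minimum at the reactant end of the path in the gas phase is 38.9 kcal/mol at B3LYP-D3(BJ)/def2-SVP, 41.6 kcal/mol at M06-2X/def2-TZVP and 42.7 kcal/mol at ωB97M-V/def2-TZVP.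

The reaction energies get their own corner of the board. For the geometry's own level we write a reaction energy of -29.9 kcal/mol in electronic energy between the minima at the two ends of the path at B3LYP-D3(BJ)/def2-SVP in the gas phase. Next to it comes a reaction energy of -29.0 kcal/mol in electronic energy between the minima at the two ends of the path at M06-2X/def2-TZVP//B3LYP-D3(BJ)/def2-SVP in the gas phase. The third entry is a reaction energy of -29.3 kcal/mol in electronic energy between the minima at the two ends of the path at ωB97M-V/def2-TZVP//B3LYP-D3(BJ)/def2-SVP in the gas phase.

Then the shifts of the barrier, in the same order of levels. Set against B3LYP-D3(BJ)/def2-SVP, M06-2X/def2-TZVP//B3LYP-D3(BJ)/def2-SVP raises the barrier, counted from the minimum at the reactant end of the path, by 2.7 kcal/mol, both in electronic energy in the gas phase. Set against B3LYP-D3(BJ)/def2-SVP, ωB97M-V/def2-TZVP//B3LYP-D3(BJ)/def2-SVP raises the barrier, counted from the minimum at the reactant end of the path, by 3.8 kcal/mol, both in electronic energy in the gas phase.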